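At the reactant end of the path every bond is still as drawn on the left of this scheme: `CO[B:7](OC)[CH2:2]/[CH:8]=[CH:5]\C.C[CH:3]=[O:9]>>CO[B:7](OC)[O:9][C@@H:3](C)[C@H:5](C)[CH:8]=[CH2:2]`. As drawn, from left to right, this step is an allylboration of an aldehyde.

Start with the boron compound. B7 carries two methoxy groups and one carbon, C2, a methylene. C2 is joined to C8, C8 is double-bonded to C5, and C5 carries a methyl group and one hydrogen. The double bond is drawn cis: C2 on C8 and the methyl group on C5 stand on the same side of it. The second molecule is acetaldehyde. Its C3 carries a methyl group and one hydrogen and is double-bonded to O9, and O9 carries nothing else.

Now compare the two sides of the scheme. Two bonds form: C5-C3, carbon to carbon, and B7-O9, boron to oxygen. One bond breaks: C2-B7, so boron leaves the carbon chain and ends up on oxygen. C5-C8 drops to a single bond, C8-C2 rises to a double bond, and O9-C3 drops to a single bond.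

Follow the atoms to the right-hand side, where the product is `[CH2:2]=[CH:8][C@@H:5](C)[C@H:3](C)[O:9][B:7](OC)OC`. B7 now carries three oxygens, the two methoxy groups and O9, so a borate ester stands at that end of the molecule. O9 is bonded to C3, which keeps its methyl group and its hydrogen and has C5 as a new neighbour. C5 also keeps its methyl group and its hydrogen, so two neighbouring carbons each carry a methyl group, and both are stereocentres with a drawn configuration. The chain now ends in C8 and C2, a vinyl group on C5, and C2 is a terminal methylene with no substituent.

Between the two ends lies one saddle point, where the reacting atoms C2, C8, C5, C3, O9 and B7 form a ring of six atoms, a chair. How far have C5-C3, B7-O9 and C2-B7 come at that point?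

At B3LYP-D3(BJ)/def2-SVP in the gas phase: electronic energies, counted from the complex of the two partners; a bond's progress is the share made of its change in Wiberg bond order between the path's two ends. This step's barrier is 10.8 kcal/mol and its reaction energy -32.0 kcal/mol. The saddle point in numbers: C5-C3 2.30 Å (bond order 0.27), B7-O9 1.60 Å (bond order 0.65) and C2-B7 1.72 Å (bond order 0.70). The 67 steps of its class, computed alike, have a median of 38% for how far the three forming and breaking bonds have come at the saddle point, and eight of ten lie between 29% and 45%; here it is 37% on the mean: this step lies inside that span. These steps split at their median reaction energy, -36.4 kcal/mol: the more downhill half has its saddle points at a median of 34%, the other half at 43%: in this class the bonds have come less far at the saddle points of the more downhill steps; this step is of the less downhill half. The 87 classes computed alike, cut in three by their median reaction energies: in the most downhill third (-107.9 kcal/mol to -31.5 kcal/mol) the classes' saddle points lie at a median of 27%, in the middle third at 39%, in the third at the uphill end (-9.5 kcal/mol to +39.7 kcal/mol) at 51%; this step's class, at -36.4 kcal/mol, is of the first third; for related steps textbooks know this direction, the more downhill the earlier the saddle point, as the Hammond postulate. A next step of this step's class has 9 points to allow for around the class's median: eight of ten or more of its steps keep within that; less far the more downhill that next step is.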